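Start with the drawing in front of you: `Fc1c(F)c(F)c([N:1]=[N+:3]=[N-:6])c(F)c1F.c1cc([C:7]#[CH:9])co1>>Fc1c(F)c(F)c(-[n:1]2[n:3][n:6][cH:9][c:7]2-c2ccoc2)c(F)c1F`. Look at the left side. N1 carries a benzene ring with fluorine on all five remaining ring carbons, so both ring carbons next to the one bearing N1 have a fluorine. N3 stands in the middle of the azide chain and N6 at its open end. In the other partner, C7 carries a furan ring, joined through a ring carbon that has no direct bond to the ring oxygen, and C9 carries one hydrogen. C7-C9 is drawn as a triple bond on this side.

The step drawn here, read from left to right, is a 1,3-dipolar cycloaddition of an azide to an alkyne.

Now read the right side. You see a new five-membered ring beside the two rings you already know. Its atoms are N1, N3, N6, C9 and C7. Two bonds form: N1-C7 and N6-C9. The fluorinated ring stays on N1. The furan ring stays on C7, so in the new ring it stands next to N1, while the hydrogen on C9 stands next to N6. You now know which atoms meet; what you need from the path is how they meet.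

Keep one convention in mind from here on: what follows is electronic energy at B3LYP-D3(BJ)/def2-SVP in the gas phase, with each barrier counted from the complex of the two partners, wherever nothing else is named. And one more: bond orders are Wiberg bond orders in the IAO basis.

Now follow the atoms N1 and C7, and N6 and C9, along the path: once 3% of the stretch of the path in which the bonds change lies behind, the electronic energy at B3LYP-D3(BJ)/def2-SVP in the gas phase has come to 16.2 kcal/mol above the complex of the two partners; N1-C7 measures 2.53 Å (bond order 0.06), N6-C9 measures 2.40 Å (0.09).

Where does the transition state lie? 27% of the stretch of the path in which the bonds change lies before the transition state. Early or late is judged here by the bond orders: on average the two forming bonds have come 22% of their way at the transition state (early under 40%, late over 60%), which makes it early; the place on the way, in per cent of the stretch, is a second measure.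

How high does it stand? In the calculation, that saddle point carries a barrier of 22.0 kcal/mol above the complex of the two partners, in electronic energy at B3LYP-D3(BJ)/def2-SVP in the gas phase. The same geometry carries a barrier of 25.8 kcal/mol above the complex of the two partners, in electronic energy at ωB97M-V/def2-TZVP//B3LYP-D3(BJ)/def2-SVP in the gas phase.

Do the two new bonds change together, or one after the other? Along the path N1-C7 lags behind N6-C9. N6-C9 reaches half of its change at 44% of the stretch of the path in which the bonds change, and N1-C7 reaches half of its change at 63% of that stretch.

Look at N1 and C7, and at N6 and C9, once more: once 49% of the stretch of the path in which the bonds change lies behind, the electronic energy at B3LYP-D3(BJ)/def2-SVP in the gas phase has come to 13.4 kcal/mol above the complex of the two partners; N1-C7 measures 2.14 Å (bond order 0.42), N6-C9 measures 1.74 Å (0.76).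

At 49% of that stretch the path is not yet at its end: the energy there lies 71.6 kcal/mol above the minimum at the product end of the path. The calculation finds a reaction energy of -58.2 kcal/mol between the minima at the two ends of the path, in electronic energy at B3LYP-D3(BJ)/def2-SVP in the gas phase.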